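In the ring of five reacting atoms at the saddle point of `COC(=O)[CH:2]=[N+:6]=[N-:1].C/[N:8]=[CH:7]/CC(F)(F)F>>COC(=O)[C@H:2]1[N:6]=[N:1][N:8](C)[C@@H:7]1CC(F)(F)F`, which bonds change, and what does each reacting atom bear in the product?

As drawn, from left to right, this step is a 1,3-dipolar cycloaddition of a diazo compound to an imine.

The five atoms run C2, N6, N1, N8, C7 and back to C2: three come from the diazo compound and two from the imine. The diazo compound `COC(=O)[CH:2]=[N+:6]=[N-:1]` is a methyl ester at its carbon end: C2 bears one hydrogen and the carbonyl carbon of the ester group, and it is double-bonded to N6. N6 carries the formal positive charge and is double-bonded to the terminal N1, which carries the formal negative charge. The imine `C/[N:8]=[CH:7]/CC(F)(F)F` has a methyl group on N8, and N8 is double-bonded to C7. C7 bears one hydrogen and a methylene group, which in turn carries the trifluoromethyl group.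

Two bonds form, each between the two molecules: C2-C7 joins the carbon end of the diazo unit to the imine carbon, and N1-N8 joins the terminal nitrogen to the imine nitrogen. C2-N6 drops to a single bond, and C7-N8 drops to a single bond. As drawn, N6 and N1 are joined by a double bond in the diazo compound and in the product, and the product carries no formal charges on them.

The product `COC(=O)[C@H:2]1[N:6]=[N:1][N:8](C)[C@@H:7]1CC(F)(F)F` holds a new ring closed by C2-C7 and N1-N8. In it C2 bears the ester group, one hydrogen, N6 and C7; C7 bears one hydrogen, the methylene group, C2 and N8; N8 bears its methyl group, N1 and C7. C2 and C7 are stereocentres as drawn.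

Counted from the separated molecules; in this class two molecules meet at the saddle point; all at B3LYP-D3(BJ)/def2-SVP in the gas phase, the geometries and harmonic frequencies too. Vibrations keep half a quantum each even at absolute zero: the zero-point energy; its change on the way to the saddle point goes into the barrier. In electronic energy 19.8 kcal/mol, with zero-point energy 21.1 kcal/mol: this reaction's correction comes to +1.3 kcal/mol. 54 reactions of the class are counted: their median correction is +1.7 kcal/mol, and four of five run from +1.2 kcal/mol to +2.1 kcal/mol. Adding 1.7 kcal/mol to the electronic barrier of each of these reactions gave the one with zero-point energy to within 0.5 kcal/mol in at least four cases in five: the margin to keep. For this reaction the sum is 21.5 kcal/mol, the computed barrier 21.1 kcal/mol: a gap of 0.4 kcal/mol, inside the margin.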